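The groups on and next to the reacting atoms can be read from the reaction as drawn, `Br[C:3]#[N+:4][O-:2].O=C1C=C(Br)C(=O)[CH:1]=[CH:6]1>>O=C1C=C(Br)C(=O)[C@@H:1]2[C:3](Br)=[N:4][O:2][C@H:6]12`. The step drawn here, read from left to right, is a 1,3-dipolar cycloaddition of a nitrile oxide to an alkene. The nitrile oxide is `Br[C:3]#[N+:4][O-:2]`: bromine sits on C3, C3 is triply bonded to N4, and N4 carries O2, with a formal positive charge on N4 and a formal negative charge on O2. The alkene is a bromobenzoquinone, `O=C1C=C(Br)C(=O)[CH:1]=[CH:6]1`, and its reacting double bond is C1-C6. Each of C1 and C6 bears one hydrogen and is bonded to a carbonyl carbon. The carbonyl carbon on C1 has the bromine-bearing ring carbon as its other ring neighbour, whereas the carbonyl carbon on C6 has a ring carbon bearing hydrogen. The product, `O=C1C=C(Br)C(=O)[C@@H:1]2[C:3](Br)=[N:4][O:2][C@H:6]12`, is a single bicyclic molecule. The new bonds are C3-C1 and O2-C6, and no bond is drawn as broken. They close a ring of five atoms, C1, C3, N4, O2 and C6, fused to the six-membered ring at C1-C6. C1-C6 drops to a single bond. C3-N4, triple in the nitrile oxide, is drawn as a double bond in the product, and the formal charges are gone. C1 and C6 are drawn as stereocentres in the product. The comparison is of electronic energies in the gas phase; the two levels differ in how the energy is computed, not in the structures: the geometries are those of B3LYP-D3(BJ)/def2-SVP; reaction energies are differences between the separate, relaxed molecules of the two sides. For this step the calculation gives a reaction energy of -39.3 kcal/mol at B3LYP-D3(BJ)/def2-SVP and of -36.1 kcal/mol at B3LYP-D3(BJ)/def2-TZVP; the shift is +3.2 kcal/mol. Within the class, over 1,539 counted steps, the shift has a median of +4.4 kcal/mol, eight of ten from +3.3 kcal/mol to +5.6 kcal/mol; this step is among those counted and lies under that span. As to a further step of the class, the class's rule gives that step's reaction energy at B3LYP-D3(BJ)/def2-TZVP as the one at B3LYP-D3(BJ)/def2-SVP plus 4.4 kcal/mol, with a margin of 1.2 kcal/mol, as far as that span reaches from the median; what the margin covers is the shift's spread among the counted steps, not the error of either level. Applied to this step, the rule turns -39.3 kcal/mol into -34.9 kcal/mol (plus 4.4 kcal/mol); the value computed at B3LYP-D3(BJ)/def2-TZVP is -36.1 kcal/mol; the two values lie 1.2 kcal/mol apart, inside the margin; a step beyond the span's end nearer the median can still lie inside the margin, which is the span's longer side. On the same geometries the more reliable ωB97M-V/def2-TZVP gives this step a reaction energy of -47.1 kcal/mol.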